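`C[C:2](=[S:6])[O:4][c:8]1ccccc1C(=O)C(F)(F)F`

In the reactant, C2 carries a methyl group, a double bond to S6 and a single bond to O4, and O4 ties C2 to C8 of a benzene ring. The ring position next to C8 bears a ketone carbonyl whose carbon holds a trifluoromethyl group. The step is drawn as `C[C:2](=[S:6])[O:4][c:8]1ccccc1C(=O)C(F)(F)F>>C[C:2]([S:6][c:8]1ccccc1C(=O)C(F)(F)F)=[O:4]`. Read from the drawing, C8-O4 breaks and C8-S6 forms. O4-C2 rises to a double bond, and C2-S6 drops to a single bond. The methyl group, the ketone carbonyl and the trifluoromethyl group keep their places in both structures. The step drawn here, read from left to right, is a 1,3 shift of an aryl group from oxygen to sulfur in O-aryl thiono compounds.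

The saddle point and the minima on both sides were optimised at B3LYP-D3(BJ)/def2-SVP, and every further level named below is a single point on those structures. Three questions stand open. How high is the barrier of this step? How far does that number differ from one level to another? And what separates reactant and product in energy at each level? For what comes, the level is B3LYP-D3(BJ)/def2-SVP in the gas phase, the energies are given in electronic energy and a barrier is counted from the reactant at its lowest located minimum, unless something else is named.

The shifts come one level at a time. Within the same basis set, from B3LYP-D3(BJ)/def2-SVP to B3LYP/def2-SVP//B3LYP-D3(BJ)/def2-SVP the barrier, counted from the reactant at its lowest located minimum, moves by 0.2 kcal/mol: the two values count as about the same; both barriers are in electronic energy in the gas phase. Turning to another functional, from B3LYP-D3(BJ)/def2-SVP to M06-2X/6-31G(d)//B3LYP-D3(BJ)/def2-SVP the barrier, counted from the reactant at its lowest located minimum, rises by 4.8 kcal/mol; both barriers are in electronic energy in the gas phase. With a second basis set under that functional, from B3LYP-D3(BJ)/def2-SVP to M06-2X/6-311+G(d,p)//B3LYP-D3(BJ)/def2-SVP the barrier, counted from the reactant at its lowest located minimum, rises by 2.7 kcal/mol; both barriers are in electronic energy in the gas phase. With a third, from B3LYP-D3(BJ)/def2-SVP to M06-2X/def2-TZVP//B3LYP-D3(BJ)/def2-SVP the barrier, counted from the reactant at its lowest located minimum, rises by 3.0 kcal/mol; both barriers are in electronic energy in the gas phase. The last single point pairs that third basis set with yet another functional, and here from B3LYP-D3(BJ)/def2-SVP to ωB97X-D/def2-TZVP//B3LYP-D3(BJ)/def2-SVP the barrier, counted from the reactant at its lowest located minimum, moves by 0.9 kcal/mol: the two values count as about the same; both barriers are in electronic energy in the gas phase.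

Now the barriers themselves, in the same order of levels. The calculation opens with a barrier of 36.8 kcal/mol in electronic energy above the reactant at its lowest located minimum at B3LYP-D3(BJ)/def2-SVP in the gas phase. Beside it stands a barrier of 37.0 kcal/mol in electronic energy above the reactant at its lowest located minimum at B3LYP/def2-SVP//B3LYP-D3(BJ)/def2-SVP in the gas phase. The next single point gives a barrier of 41.6 kcal/mol in electronic energy above the reactant at its lowest located minimum at M06-2X/6-31G(d)//B3LYP-D3(BJ)/def2-SVP in the gas phase. Then comes a barrier of 39.5 kcal/mol in electronic energy above the reactant at its lowest located minimum at M06-2X/6-311+G(d,p)//B3LYP-D3(BJ)/def2-SVP in the gas phase. The series continues with a barrier of 39.8 kcal/mol in electronic energy above the reactant at its lowest located minimum at M06-2X/def2-TZVP//B3LYP-D3(BJ)/def2-SVP in the gas phase. It closes on a barrier of 37.7 kcal/mol in electronic energy above the reactant at its lowest located minimum at ωB97X-D/def2-TZVP//B3LYP-D3(BJ)/def2-SVP in the gas phase.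

The two ends of the path remain. The structures differ in what ties the ring to the rest: S6 stands on C8 in the product where O4 stood in the reactant, and O4 has become the doubly bonded atom on C2. For this exchange the calculation opens with a -9.9 kcal/mol reaction energy in electronic energy between the reactant and the product, each at its lowest located minimum at B3LYP-D3(BJ)/def2-SVP in the gas phase. Beside it stands a -8.7 kcal/mol reaction energy in electronic energy between the reactant and the product, each at its lowest located minimum at B3LYP/def2-SVP//B3LYP-D3(BJ)/def2-SVP in the gas phase. The next single point gives a -7.6 kcal/mol reaction energy in electronic energy between the reactant and the product, each at its lowest located minimum at M06-2X/6-31G(d)//B3LYP-D3(BJ)/def2-SVP in the gas phase. Then comes a -9.8 kcal/mol reaction energy in electronic energy between the reactant and the product, each at its lowest located minimum at M06-2X/6-311+G(d,p)//B3LYP-D3(BJ)/def2-SVP in the gas phase. The series continues with a -10.1 kcal/mol reaction energy in electronic energy between the reactant and the product, each at its lowest located minimum at M06-2X/def2-TZVP//B3LYP-D3(BJ)/def2-SVP in the gas phase. It closes on a -11.5 kcal/mol reaction energy in electronic energy between the reactant and the product, each at its lowest located minimum at ωB97X-D/def2-TZVP//B3LYP-D3(BJ)/def2-SVP in the gas phase.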